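`C[S@@:3](=O)[O:1][CH2:6][C:9]#[C:5]c1cccc(Cl)c1>>C[S@@:3](=O)(=[O:1])[C:5](c1cccc(Cl)c1)=[C:9]=[CH2:6]`

`COc1ccccc1[C:5]#[C:9][CH2:6][O:1][S@:3](C)=O>>COc1ccccc1[C:5](=[C:9]=[CH2:6])[S@@:3](C)(=O)=[O:1]`

Read from left to right, both reactions drawn here are of one class: each is a [2,3] rearrangement of a propargyl sulfinate to an allenyl sulfone.

The two reactants differ in one substituent on the aryl ring at C5: the 3-chlorophenyl member carries a chlorine atom meta to the ring carbon bonded to C5, and the 2-methoxyphenyl member carries a methoxy group ortho to that ring carbon. Each reactant is a methyl sulfinate ester: S3 bears a methyl group and a terminal oxygen and is bonded through O1 to the methylene carbon C6. C6 is bonded to the alkyne carbon C9, and C9 is triply bonded to C5, the alkyne carbon that bears the aryl ring. In both members the new C5-S3 bond forms and C6-O1 breaks. C9-C6 rises to a double bond, O1-S3 rises to a double bond, and C5-C9, triple in the reactant, is double in the product. The reacting atoms S3, O1, C6, C9 and C5 form a ring of five atoms at the transition state. The aryl ring is attached directly to C5, an atom that takes on a new bond, and the changed substituent stands further off, on that ring. Each product is an allenyl sulfone: C5, C9 and C6 form the allene, with a terminal methylene at C6, and C5 bears the aryl ring and the methylsulfonyl group, whose sulfur S3 carries two oxygens, O1 among them.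

All barriers here come from one level, B3LYP-D3(BJ)/def2-SVP, in the gas phase; at 1.0 kcal/mol or less a gap counts as too close to call; one set of geometries, from B3LYP-D3(BJ)/def2-SVP, serves both kinds of energy, and the harmonic frequencies come from there too; for either member a barrier is the height above the reactant at its lowest located minimum; to get the zero-point-corrected energy, the harmonic vibrations' zero-point energy is added to the electronic energy. In electronic energy one finds a barrier of 33.4 kcal/mol for the 3-chlorophenyl member and of 34.5 kcal/mol for the 2-methoxyphenyl member: the two lie 1.1 kcal/mol apart, and the 3-chlorophenyl member has the lower barrier. The 3-chlorophenyl member's barrier stands at 32.8 kcal/mol and the 2-methoxyphenyl member's at 33.1 kcal/mol in the zero-point-corrected energy; with 0.3 kcal/mol between the two, the barriers are too close to call. Going from electronic energy to the zero-point-corrected energy, the barrier of the 3-chlorophenyl member moves by -0.6 kcal/mol, that of the 2-methoxyphenyl member by -1.4 kcal/mol; taken as the 2-methoxyphenyl member's barrier less the 3-chlorophenyl member's, the gap is +1.1 kcal/mol in electronic energy and +0.3 kcal/mol in the zero-point-corrected energy, a move of 0.8 kcal/mol. Taking the counted pairs of the class together, 39 pairs of 33 reactions, the same change of the kind of energy moves a barrier by 0.7 kcal/mol in the median and a pair's gap by 0.1 kcal/mol, sizes without sign; eight of ten gaps move by 0.8 kcal/mol or less; 13 of the pairs have a gap that is called in electronic energy: in the zero-point-corrected energy the order is kept in 12 of these, turned round in none and too close to call in 1; the count holds this pair too. Where a further pair of the class comes in, the estimate of the gap in the zero-point-corrected energy is the gap in electronic energy, to within 0.8 kcal/mol in eight cases of ten; a single barrier is another matter: its median move, 0.7 kcal/mol, is at least twice the gap's, 0.1 kcal/mol; the 0.8 kcal/mol comes from the spread of the gaps' moves and holds nothing of the error of the harmonic treatment. Worked on this pair: a move of 0.8 kcal/mol, within the 0.8 kcal/mol that eight of ten keep; the order of the two is called in electronic energy and too close to call in the zero-point-corrected energy.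

How often such an estimate holds was counted on some computed cases of the class; for further cases it may hold less often.

The def2-SVP basis is too small for the bonds of oxidised sulfur. Outside that comparison, on the same geometries, the more reliable ωB97M-V/def2-TZVP gives electronic barriers of 27.9 kcal/mol for the 3-chlorophenyl member and 33.6 kcal/mol for the 2-methoxyphenyl member. With zero-point energy, by the same corrections as above, they become 27.3 kcal/mol for the 3-chlorophenyl member and 32.2 kcal/mol for the 2-methoxyphenyl member, so there the 3-chlorophenyl member has the lower barrier.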